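At the saddle point of this step, how far has the bond being made come, measured against the bond being lost? The step as drawn is `c1cc(S[C:3]([O:5][CH2:4][CH:2]=[CH2:1])=[S:7])ccn1>>c1cc(S[C:3](=[O:5])[S:7][CH2:1][CH:2]=[CH2:4])ccn1`. As drawn, from left to right, this step is a concerted [3,3] rearrangement of an O-allylic thiono compound to the S-allylic thiolo compound.

In the structures, C3 carries O5, S7 and another sulfur, which bears a pyridine ring and stays bonded to C3 on both sides. The chain runs from O5 through C4 and C2 to C1, with a methylene end at C4 and another at C1. S7-C1 forms and O5-C4 breaks. In the same step, C3-O5 rises to a double bond and S7-C3 drops to a single bond, while C4-C2 rises to a double bond and C2-C1 drops to a single bond. What are the lengths of the forming and breaking bonds at the saddle point? How far has each come? Does charge gather on O5 as its bond to C4 loosens?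

At the transition state, S7, C3, O5, C4, C2 and C1 form a ring of six atoms, in the shape of a boat. The optimised saddle point has lengths of 2.60 Å for S7-C1 and 1.90 Å for O5-C4 at the transition state. The reference distances at the two ends of the path are an O5-C4 distance of 1.45 Å at the reactant end of the path and an S7-C1 distance of 1.85 Å at the product end of the path.

Progress is measured by bond order, and charges are IAO charges and bond orders are Wiberg bond orders in the IAO basis, at B3LYP-D3(BJ)/def2-SVP. The calculation places S7-C1 with a bond order of 0.29 at the transition state and O5-C4 with a bond order of 0.42. S7-C1 has made 30% of its change in bond order, whereas O5-C4 has made 53% of its change in bond order. At the transition state, S7-C1 is less advanced than O5-C4. On average the two forming and breaking bonds stand at 41% of their change in bond order at the transition state. This pair of bonds has a synchronicity of 0.72 at the transition state, and the saddle point is central. The path runs in one stage.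

Around C3, the same structure has C3-O5 with a bond order of 1.45 at the transition state and S7-C3 with a bond order of 1.41. Along the chain, it has C4-C2 with a bond order of 1.35 and C2-C1 with a bond order of 1.56.

For the oxygen, the charges to compare are O5 with a charge of -0.30 e at the reactant end of the path and O5 with a charge of -0.37 e at the transition state. At the incoming sulfur, the comparison is between S7 with a charge of -0.17 e at the reactant end of the path and S7 with a charge of -0.16 e at the transition state.

How high is the climb to this structure? What follows is electronic energy at ωB97M-V/def2-TZVP on geometries from B3LYP-D3(BJ)/def2-SVP in the gas phase wherever nothing else is named, with each barrier counted from the reactant at its lowest located minimum. The calculation gives a barrier of 31.2 kcal/mol above the reactant at its lowest located minimum, in electronic energy at ωB97M-V/def2-TZVP//B3LYP-D3(BJ)/def2-SVP in the gas phase. Where does the step end? It ends with a reaction energy of -13.6 kcal/mol between the reactant and the product, each at its lowest located minimum, in electronic energy at ωB97M-V/def2-TZVP//B3LYP-D3(BJ)/def2-SVP in the gas phase.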